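Let us start with what sits on the reacting atoms in `C=C[N:4]=[N+:7]=[N-:6].COC(OC)/[CH:3]=[CH:8]/C>>C=C[N:4]1[N:7]=[N:6][C@@H:3](C(OC)OC)[C@@H:8]1C`. On the left-hand partner, N4 carries a vinyl group, and it is the one atom of the azide chain that is bonded to carbon. N7 is the middle atom of that chain and bears the formal positive charge. N6 stands at the free end, with the formal negative charge and no substituent. On the right-hand partner, C3 and C8 are the two carbons of the double bond, and each has one hydrogen. C3 carries a carbon that bears two methoxy groups and a hydrogen, and C8 carries a methyl group.

Now we read the product as drawn. N4 keeps its vinyl group and is bonded to N7 and C8. N6 is bonded to N7 and C3, and C3 is bonded to C8. N4, N7, N6, C3 and C8 make a five-membered ring. So the new bonds are N4-C8, which forms at the carbon with the methyl group, and N6-C3, which forms at the carbon with the acetal-type substituent of two methoxy groups. C8-C3 drops to a single bond, and N4-N7 drops to a single bond. The vinyl, methoxy and methyl groups stay as they are in the drawing.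

As drawn, from left to right, this step is a 1,3-dipolar cycloaddition of an azide to an alkene.

We want to follow this from the left of the arrow to the right, with numbers on the atoms we have named. Our terms for that walk: the level is B3LYP-D3(BJ)/def2-SVP in the gas phase, the energies are given in electronic energy and a barrier is counted from the complex of the two partners, unless something else is named. By bond order is meant the Wiberg bond order in the IAO basis.

Let us put our eyes on N4 and C8, and on N6 and C3: 3% of the way along the stretch of the path in which the bonds change, the electronic energy at B3LYP-D3(BJ)/def2-SVP in the gas phase lies 11.4 kcal/mol above the complex of the two partners; N4-C8 measures 2.51 Å (bond order 0.06), N6-C3 measures 2.60 Å (0.05).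

Where does the transition state lie? The transition state comes at 42% of the stretch of the path in which the bonds change. How high is it? The calculation gives a barrier that comes to 18.9 kcal/mol in electronic energy above the complex of the two partners at B3LYP-D3(BJ)/def2-SVP in the gas phase. Beside it we set a barrier that comes to 23.6 kcal/mol in electronic energy above the complex of the two partners at ωB97M-V/def2-TZVP//B3LYP-D3(BJ)/def2-SVP in the gas phase.

How far have the bond changes come at the transition state? Judged by how far the bond changes have come at the transition state, 33% on average (under 40% early, over 60% late), the transition state is early; the per cent of the stretch says where it lies on the way, which is another measure. The path has a single stage.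

We return to N4 and C8, and to N6 and C3: 74% of the way along the stretch of the path in which the bonds change, the electronic energy at B3LYP-D3(BJ)/def2-SVP in the gas phase lies 7.6 kcal/mol above the complex of the two partners; N4-C8 measures 1.87 Å (bond order 0.66), N6-C3 measures 1.78 Å (0.76).

The path goes on beyond the point at 74% of that stretch: the energy there is still 29.8 kcal/mol above the minimum at the product end of the path. The step comes with a reaction energy that comes to -22.2 kcal/mol in electronic energy between the minima at the two ends of the path at B3LYP-D3(BJ)/def2-SVP in the gas phase.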